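A: Look at the left side of `C[BH-:5](C)[O+:3]=[CH:2]Cc1cccc(Cl)c1>>C[B:5](C)[O:3][CH2:2]Cc1cccc(Cl)c1`. B5 carries two methyl groups and H5, bears the formal negative charge and is bound to O3. O3 bears the formal positive charge and is drawn double to C2, and C2 holds one hydrogen and a methylene group leading to a benzene ring with chlorine in the meta position.

B: And what has to change on the way to the right side?

A: H5 leaves B5 for C2. The H5-C2 bond forms and the B5-H5 bond breaks. C2-O3 drops to a single bond.

A: As drawn, from left to right, this step is a hydride shift from boron to carbon in the Lewis adduct of a borane and a carbonyl compound.

B: How high is the saddle point of that step, and what becomes of the number when only the level changes on the same geometries?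

A: Start with the convention. The level is ωB97M-V/def2-TZVP//B3LYP-D3(BJ)/def2-SVP in the gas phase and the energies are given in electronic energy, unless something else is named; a barrier is counted from the reactant at its lowest located minimum. H5, on its way from B5 to C2, meets a barrier in electronic energy above the reactant at its lowest located minimum at ωB97M-V/def2-TZVP//B3LYP-D3(BJ)/def2-SVP in the gas phase that comes to 10.1 kcal/mol.

B: That is one number for one saddle point. What do the other levels give on those structures?

A: Side by side, on the geometries optimised at B3LYP-D3(BJ)/def2-SVP, the saddle point's and those of the minima on both sides, the barrier in electronic energy above the reactant at its lowest located minimum in the gas phase comes to 11.1 kcal/mol at B3LYP-D3(BJ)/def2-SVP, 10.4 kcal/mol at B3LYP-D3(BJ)/def2-TZVP, 11.2 kcal/mol at M06-2X/6-31G(d), 10.4 kcal/mol at M06-2X/def2-TZVP and 10.1 kcal/mol at ωB97M-V/def2-TZVP.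

B: Counted against the level of the geometries themselves, how large is each shift?

A: Take them one at a time. For the first, going from B3LYP-D3(BJ)/def2-SVP to B3LYP-D3(BJ)/def2-TZVP//B3LYP-D3(BJ)/def2-SVP, in electronic energy in the gas phase, moves the barrier, counted from the reactant at its lowest located minimum, by 0.7 kcal/mol, which counts as about the same. For the second, going from B3LYP-D3(BJ)/def2-SVP to M06-2X/6-31G(d)//B3LYP-D3(BJ)/def2-SVP, in electronic energy in the gas phase, moves the barrier, counted from the reactant at its lowest located minimum, by 0.1 kcal/mol, which counts as about the same. For the third, going from B3LYP-D3(BJ)/def2-SVP to M06-2X/def2-TZVP//B3LYP-D3(BJ)/def2-SVP, in electronic energy in the gas phase, moves the barrier, counted from the reactant at its lowest located minimum, by 0.7 kcal/mol, which counts as about the same.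

B: And where does the step lead, once the former H5 is bound to C2?

A: On the right side, B5 holds two methyl groups and O3, and neither B5 nor O3 bears a formal charge. The step shows a reaction energy of -49.0 kcal/mol in electronic energy between the minima at the two ends of the path at B3LYP-D3(BJ)/def2-SVP in the gas phase. The path ends with a reaction energy of -49.1 kcal/mol in electronic energy between the minima at the two ends of the path at ωB97M-V/def2-TZVP//B3LYP-D3(BJ)/def2-SVP in the gas phase.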